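Pair to keep straight:

`CO[C:6]1=[CH:5][CH:8]=[CH:1][C@@H:4]1[SiH3:3]>>CO[C:6]1([SiH3:3])[CH:5]=[CH:8][CH:1]=[CH:4]1`

`CC(=O)c1ccc([C:6]2=[CH:5][CH:8]=[CH:1][C@@H:4]2[SiH3:3])cc1>>CC(=O)c1ccc([C:6]2([SiH3:3])[CH:5]=[CH:8][CH:1]=[CH:4]2)cc1`

Each of the two reactions drawn here, read from left to right, is a [1,5]-sigmatropic shift of a silyl group around a cyclopentadiene ring.

One group is all that separates the two structures: the group on C6. In the methoxy member it is a methoxy group, joined to C6 through its oxygen. In the 4-acetylphenyl member it is a benzene ring, joined to C6 through one ring carbon and carrying an acetyl group para to that link. Everything else is shared. Each reactant is a cyclopentadiene whose five-membered ring is made up of C1, C4, C5, C6 and C8. C4 is the one saturated ring carbon, and it bears a hydrogen and the silyl group. C6 is its direct neighbour in the ring. C6-C5 and C8-C1 are the drawn double bonds.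

Same bond changes in both reactions: Si3-C6 forms and Si3-C4 breaks, and the silyl group ends up on the neighbouring ring carbon. C6-C5 drops to a single bond, C8-C1 drops to a single bond, C5-C8 rises to a double bond and C4-C1 rises to a double bond. The varied group sits directly on a reacting atom: C6 gains the bond to silicon and keeps the group. Each product is again a cyclopentadiene, with C6 as its saturated ring carbon, bearing both the silyl group and the varied group, and with C4 now a doubly bonded ring carbon that bears its hydrogen.

Both media use one set of geometries, optimised in the gas phase; every barrier below is an electronic energy at B3LYP-D3(BJ)/def2-SVP; for either member a barrier is the height above the reactant at its lowest located minimum; which barrier is the lower is said only for gaps over 1.0 kcal/mol. The methoxy member comes to a barrier of 20.9 kcal/mol in the gas phase, the 4-acetylphenyl member to one of 17.3 kcal/mol: the two lie 3.6 kcal/mol apart, and the 4-acetylphenyl member has the lower barrier. In a conductor-like polarizable continuum model of toluene the barrier is 20.9 kcal/mol for the methoxy member and 17.3 kcal/mol for the 4-acetylphenyl member; between the two lies a gap of 3.6 kcal/mol, the 4-acetylphenyl member being the lower. The barriers move by 0.0 kcal/mol for the methoxy member and by 0.0 kcal/mol for the 4-acetylphenyl member between the gas phase and the conductor-like model of toluene: taken as the 4-acetylphenyl member's barrier less the methoxy member's, the gap is -3.6 kcal/mol before the change and after, the same to the tenth. Across 117 counted pairs of 92 reactions in this class, barriers move by 0.0 kcal/mol in the median, gaps by 0.1 kcal/mol, each taken without its sign; in eight of ten pairs the gap moves by 0.2 kcal/mol at most; 89 of the pairs have a gap that is called in the gas phase: in the conductor-like model of toluene the order is kept in 86 of these, turned round in none and too close to call in 3; this pair is among those counted. Turning to a further pair of the class, the gap in the conductor-like model of toluene is estimated as the gap in the gas phase, plus or minus 0.2 kcal/mol in eight cases of ten; a barrier's own median move, 0.0 kcal/mol, does not exceed a gap's 0.1 kcal/mol; none of these numbers says how accurate the continuum model is. This pair's gap moves by 0.0 kcal/mol, within the allowance of 0.2 kcal/mol; the order of the two holds, with the 4-acetylphenyl member the lower in the gas phase as in the conductor-like model of toluene.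

How often such an estimate holds was counted on some computed cases of the class; for further cases it may hold less often.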